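`CC(C)C[C@H]1C[C@@:8]2(C)[N:5]=[N:7][C@@H:1]1[N:3]=[N:6]2`

I start with the bonds: C8-N6 and N3-C1 have to break, and the step is `CC(C)C[C@H]1C[C@@:8]2(C)[N:5]=[N:7][C@@H:1]1[N:3]=[N:6]2>>CC(C)C[C@H]1C[C:8](C)=[N:5][N:7]=[CH:1]1.[N:3]#[N:6]`. No new bond joins atoms that were apart. I hold to that list and read the reactant next. C8 and C1 are the two bridgeheads of a bicyclic skeleton. Three bridges join them, each of two atoms. One bridge is N5 and N7, joined by a double bond. A second is N3 and N6, also joined by a double bond. N6 sits on C8 and N3 sits on C1. The third bridge is carbon: a methylene group on C8, then a ring carbon that bears the isobutyl group and is bonded to C1. C8 carries a methyl group and C1 a hydrogen. Each pair of bridges makes a six-membered ring.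

Now the product side. N3 and N6 leave as dinitrogen, with N6-N3 drawn as a triple bond. What stays is a six-membered ring of C1, N7, N5, C8 and the two carbons of the third bridge. In that ring C8-N5 rises to a double bond, C1-N7 rises to a double bond, and N7-N5 drops to a single bond.

The step drawn here, read from left to right, is a retro-Diels-Alder loss of dinitrogen from the bicyclic adduct of an azine and an alkene.

That settles the drawing. I fix my terms now. Barriers are counted from the minimum at the reactant end of the path; unless something else is named they are given in electronic energy, in the gas phase, at B3LYP-D3(BJ)/def2-SVP. The bond orders are of Wiberg's kind, in the IAO basis and the charges are IAO charges.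

Where on the path does the transition state lie? The transition state lies at 30% of the stretch of the path in which the bonds change. The bonds to watch there are C8-N6 and N3-C1. At 30% of the stretch of the path in which the bonds change the electronic energy at B3LYP-D3(BJ)/def2-SVP in the gas phase is 10.0 kcal/mol above the minimum at the reactant end of the path, with C8-N6 at 1.84 Å (bond order 0.53), N3-C1 at 1.79 Å (0.58).

How far have these two bonds moved at that point, by their bond orders? The two breaking bonds have made 43% of their change in bond order at the transition state, on average: by that measure (under 40% early, over 60% late) it is central; where it lies on the way, in per cent of the stretch, is another measure.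

How high is the barrier? The calculation gives a barrier in electronic energy above the minimum at the reactant end of the path at B3LYP-D3(BJ)/def2-SVP in the gas phase that comes to 10.0 kcal/mol. Beside it stands a barrier in electronic energy above the minimum at the reactant end of the path at ωB97M-V/def2-TZVP//B3LYP-D3(BJ)/def2-SVP in the gas phase that comes to 12.9 kcal/mol.

I take the path as one whole now. The path has a single stage.

Next I return to C8-N6 and N3-C1. At 73% of the stretch of the path in which the bonds change the electronic energy at B3LYP-D3(BJ)/def2-SVP in the gas phase is 8.2 kcal/mol below the minimum at the reactant end of the path, with C8-N6 at 2.24 Å (bond order 0.11), N3-C1 at 2.22 Å (0.13). At 73% of that stretch the path is not yet at its end: the energy there lies 26.4 kcal/mol above the minimum at the product end of the path. The step comes out with a -34.6 kcal/mol reaction energy in electronic energy between the minima at the two ends of the path at B3LYP-D3(BJ)/def2-SVP in the gas phase.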